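`c1ccc([C:3]#[N+:5][CH2-:1])cc1.c1coc(C[C:6]#[CH:7])n1`

Notes to self, structures first. C3 carries a phenyl ring and a triple bond to N5. N5 has the positive formal charge, and its other neighbour is C1, a methylene end with the negative formal charge. In the other molecule the triple bond runs between C6 and C7: C7 bears a hydrogen, and C6 bears a methylene group linked to an oxazole ring.

The reaction as drawn: `c1ccc([C:3]#[N+:5][CH2-:1])cc1.c1coc(C[C:6]#[CH:7])n1>>c1ccc([C:3]2=[N:5][CH2:1][C:6](Cc3ncco3)=[CH:7]2)cc1`. The step drawn here, read from left to right, is a 1,3-dipolar cycloaddition of a nitrile ylide to an alkyne. Two bonds form, C3-C7 and C1-C6, so the product has a five-membered ring of C3, N5, C1, C6 and C7.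

The saddle point and the minima on both sides were optimised at B3LYP-D3(BJ)/def2-SVP in the gas phase. Every other level here is a single point on those geometries. How high is the barrier at each level? How far apart do the numbers lie, and what happens to the reaction energy?

Unless the sentence names something else, read every energy as electronic energy at B3LYP-D3(BJ)/def2-SVP in the gas phase and every barrier as measured from the separated molecules. The calculation has a barrier of 4.3 kcal/mol at B3LYP-D3(BJ)/def2-SVP in the gas phase, in electronic energy, above the separated molecules. Now the basis set alone changes, and the single point carries a barrier of 6.5 kcal/mol at B3LYP-D3(BJ)/def2-TZVP//B3LYP-D3(BJ)/def2-SVP in the gas phase, in electronic energy, above the separated molecules. Next the functional changes and the basis set stays, which brings a barrier of 3.6 kcal/mol at PBE0-D3(BJ)/def2-SVP//B3LYP-D3(BJ)/def2-SVP in the gas phase, in electronic energy, above the separated molecules. A third functional comes with two basis sets, and the first of these gives a barrier of 5.6 kcal/mol at M06-2X/6-31G(d)//B3LYP-D3(BJ)/def2-SVP in the gas phase, in electronic energy, above the separated molecules. The second gives a barrier of 8.2 kcal/mol at M06-2X/def2-TZVP//B3LYP-D3(BJ)/def2-SVP in the gas phase, in electronic energy, above the separated molecules. The last level on my page has a barrier of 8.7 kcal/mol at ωB97X-D/def2-TZVP//B3LYP-D3(BJ)/def2-SVP in the gas phase, in electronic energy, above the separated molecules.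

Now the reaction energies, in the same order of levels. The starting entry is a reaction energy of -95.7 kcal/mol at B3LYP-D3(BJ)/def2-SVP in the gas phase, in electronic energy, between the separate, relaxed molecules of the two sides. Next comes a reaction energy of -89.1 kcal/mol at B3LYP-D3(BJ)/def2-TZVP//B3LYP-D3(BJ)/def2-SVP in the gas phase, in electronic energy, between the separate, relaxed molecules of the two sides. Then there is a reaction energy of -106.5 kcal/mol at PBE0-D3(BJ)/def2-SVP//B3LYP-D3(BJ)/def2-SVP in the gas phase, in electronic energy, between the separate, relaxed molecules of the two sides. The pair with the third functional opens with a reaction energy of -101.3 kcal/mol at M06-2X/6-31G(d)//B3LYP-D3(BJ)/def2-SVP in the gas phase, in electronic energy, between the separate, relaxed molecules of the two sides. Its partner entry is a reaction energy of -93.0 kcal/mol at M06-2X/def2-TZVP//B3LYP-D3(BJ)/def2-SVP in the gas phase, in electronic energy, between the separate, relaxed molecules of the two sides. The page closes with a reaction energy of -97.1 kcal/mol at ωB97X-D/def2-TZVP//B3LYP-D3(BJ)/def2-SVP in the gas phase, in electronic energy, between the separate, relaxed molecules of the two sides.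

Back to the barrier, each level set against the geometry's own, same order again. Going from B3LYP-D3(BJ)/def2-SVP to B3LYP-D3(BJ)/def2-TZVP//B3LYP-D3(BJ)/def2-SVP, in electronic energy in the gas phase, raises the barrier, counted from the separated molecules, by 2.2 kcal/mol. Next, going from B3LYP-D3(BJ)/def2-SVP to PBE0-D3(BJ)/def2-SVP//B3LYP-D3(BJ)/def2-SVP, in electronic energy in the gas phase, moves the barrier, counted from the separated molecules, by 0.7 kcal/mol: the two values count as about the same. For the third functional, going from B3LYP-D3(BJ)/def2-SVP to M06-2X/6-31G(d)//B3LYP-D3(BJ)/def2-SVP, in electronic energy in the gas phase, raises the barrier, counted from the separated molecules, by 1.3 kcal/mol. With its other basis set, going from B3LYP-D3(BJ)/def2-SVP to M06-2X/def2-TZVP//B3LYP-D3(BJ)/def2-SVP, in electronic energy in the gas phase, raises the barrier, counted from the separated molecules, by 3.9 kcal/mol. And for the last one, going from B3LYP-D3(BJ)/def2-SVP to ωB97X-D/def2-TZVP//B3LYP-D3(BJ)/def2-SVP, in electronic energy in the gas phase, raises the barrier, counted from the separated molecules, by 4.4 kcal/mol.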